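I look at what sits on the reacting atoms in `Clc1ccc([C:1]#[N+:3][S-:5])cc1.Cl[C:8]#[CH:2]>>Clc1ccc(-[c:1]2[n:3][s:5][cH:2][c:8]2Cl)cc1`. C1 carries the para-chlorophenyl ring. N3 stands between C1 and S5, with a formal plus charge on N3 and a formal minus charge on S5. On the other partner, C8 carries the chlorine and C2 carries the hydrogen. Two bonds form: C1-C8 and S5-C2. The product has a five-membered ring with the aryl group and the chlorine on neighbouring ring carbons.

As drawn, from left to right, this step is a 1,3-dipolar cycloaddition of a nitrile sulfide to an alkyne.

What might a forecaster make of this? The forecaster pictured the dipole as a high-energy species with a soft sulfur end. It expected small frontier orbital gaps to the alkyne and an early transition state. The forecaster expected the chlorine to polarize the alkyne and make C8 the electrophilic end. Those features should keep the barrier down. The forecaster reasoned that two pi bonds would be traded for two sigma bonds. It argued that an unstable dipole would give way to a normal closed-shell heterocycle, with a great release of energy.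

Now I need an energy, and I fix the terms. The level is ωB97M-V/def2-TZVP//B3LYP-D3(BJ)/def2-SVP in the gas phase and the energies are given in electronic energy, unless something else is named; a barrier is counted from the separated molecules. The calculation finds a 12.1 kcal/mol barrier in electronic energy above the separated molecules at ωB97M-V/def2-TZVP//B3LYP-D3(BJ)/def2-SVP in the gas phase. The blind forecast of 14.0 kcal/mol for the barrier in electronic energy above the separated molecules at ωB97M-V/def2-TZVP//B3LYP-D3(BJ)/def2-SVP in the gas phase came out 1.9 kcal/mol too high, which counts as a hit.

That is one barrier of several, so I go through the kinds of energy. Zero-point energy comes in, and I have a 12.5 kcal/mol barrier in electronic energy with zero-point energy above the separated molecules at ωB97M-V/def2-TZVP//B3LYP-D3(BJ)/def2-SVP in the gas phase. Enthalpy gives a 12.1 kcal/mol barrier in enthalpy above the separated molecules at ωB97M-V/def2-TZVP//B3LYP-D3(BJ)/def2-SVP in the gas phase. For free energy I write down a 22.7 kcal/mol barrier in free energy (harmonic, 1 atm) above the separated molecules at ωB97M-V/def2-TZVP//B3LYP-D3(BJ)/def2-SVP in the gas phase.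

Next, the soft vibrations. In the treatment after Grimme, each vibration's entropy lies between that of a harmonic oscillator and that of a free rotor, and the softer the vibration, the closer to the rotor, while zero-point energy and enthalpy stay harmonic. With it I have a 23.4 kcal/mol barrier in free energy (low modes after Grimme, 1 atm) above the separated molecules at ωB97M-V/def2-TZVP//B3LYP-D3(BJ)/def2-SVP in the gas phase.

Now I change the standard state. The harmonic treatment gives a 20.8 kcal/mol barrier in free energy (harmonic, 1 M) above the separated molecules at ωB97M-V/def2-TZVP//B3LYP-D3(BJ)/def2-SVP in the gas phase. The Grimme treatment gives a 21.5 kcal/mol barrier in free energy (low modes after Grimme, 1 M) above the separated molecules at ωB97M-V/def2-TZVP//B3LYP-D3(BJ)/def2-SVP in the gas phase.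

Next I freeze the structures and vary the method. Keeping the structures of the saddle point and of the minima on both sides as B3LYP-D3(BJ)/def2-SVP gave them, the barrier in electronic energy above the separated molecules in the gas phase is 8.4 kcal/mol at B3LYP-D3(BJ)/def2-SVP, 12.7 kcal/mol at M06-2X/6-311+G(d,p), 8.1 kcal/mol at PBE0-D3(BJ)/def2-SVP, 12.3 kcal/mol at ωB97X-D/def2-SVP and 12.1 kcal/mol at ωB97M-V/def2-TZVP. I take each shift in turn against the method of the geometry. Going from B3LYP-D3(BJ)/def2-SVP to ωB97X-D/def2-SVP//B3LYP-D3(BJ)/def2-SVP, in electronic energy in the gas phase, raises the barrier, counted from the separated molecules, by 3.9 kcal/mol. Going from B3LYP-D3(BJ)/def2-SVP to M06-2X/6-311+G(d,p)//B3LYP-D3(BJ)/def2-SVP, in electronic energy in the gas phase, raises the barrier, counted from the separated molecules, by 4.3 kcal/mol. Going from B3LYP-D3(BJ)/def2-SVP to PBE0-D3(BJ)/def2-SVP//B3LYP-D3(BJ)/def2-SVP, in electronic energy in the gas phase, moves the barrier, counted from the separated molecules, by 0.3 kcal/mol, which counts as about the same.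

The continuum models come last. Going from the gas phase to a conductor-like polarizable continuum model of toluene at B3LYP-D3(BJ)/def2-SVP, in electronic energy, raises the barrier, counted from the separated molecules, by 1.2 kcal/mol. Going from the gas phase to the SMD (solvation model based on density) continuum model of toluene at B3LYP-D3(BJ)/def2-SVP, in electronic energy, raises the barrier, counted from the separated molecules, by 1.7 kcal/mol. I move on to the other solvent. Going from the gas phase to a conductor-like polarizable continuum model of acetonitrile at B3LYP-D3(BJ)/def2-SVP, in electronic energy, raises the barrier, counted from the separated molecules, by 2.4 kcal/mol. Going from the gas phase to the SMD (solvation model based on density) continuum model of acetonitrile at B3LYP-D3(BJ)/def2-SVP, in electronic energy, raises the barrier, counted from the separated molecules, by 2.2 kcal/mol.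

Where does the step lead? I land on a reaction energy of -85.5 kcal/mol in electronic energy between the minima at the two ends of the path at ωB97M-V/def2-TZVP//B3LYP-D3(BJ)/def2-SVP in the gas phase. I also note a reaction energy of -77.1 kcal/mol in electronic energy between the minima at the two ends of the path at B3LYP-D3(BJ)/def2-SVP in the gas phase. The separate molecules show a reaction energy of -91.2 kcal/mol in electronic energy between the separate, relaxed molecules of the two sides at ωB97M-V/def2-TZVP//B3LYP-D3(BJ)/def2-SVP in the gas phase. The blind forecast of -68.0 kcal/mol for the reaction energy in electronic energy between the separate, relaxed molecules of the two sides at ωB97M-V/def2-TZVP//B3LYP-D3(BJ)/def2-SVP in the gas phase came out 23.2 kcal/mol too high.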